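In `Br[C:9]#[N+:4][O-:8]` the bromine atom sits on C9, which is bound to N4, and N4 carries O8. In `CN(C)C(=O)[C:1](C)=[CH2:5]` C1 carries a methyl group and the dimethylamide group, while C5 is a bare methylene end joined to C1 by the double bond.

What do these two molecules do to each other? The whole step is drawn as `Br[C:9]#[N+:4][O-:8].CN(C)C(=O)[C:1](C)=[CH2:5]>>CN(C)C(=O)[C@:1]1(C)[C:9](Br)=[N:4][O:8][CH2:5]1`. The step drawn here, read from left to right, is a 1,3-dipolar cycloaddition of a nitrile oxide to an alkene. Two bonds form, C9-C1 and O8-C5. C1-C5 drops to a single bond. The product holds a ring of five atoms.

What should the energies look like, from the structures alone? The forecaster reasoned that forming a quaternary centre at C1 would cost something at the transition state. The methyl and amide groups beside the incoming C9 should push the barrier up. The bromine on C9 was thought to keep the reagent fairly reactive. The forecaster judged that the dimethylamide group would lower the barrier only weakly. The forecaster expected a strongly exothermic reaction, since two new sigma bonds would replace one pi bond of the alkene and one of the carbon-nitrogen triple bond.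

How high is the climb? The setting, unless another is named: electronic energy, ωB97M-V/def2-TZVP//B3LYP-D3(BJ)/def2-SVP, the gas phase, with a barrier measured from the separated molecules. The calculation finds a barrier of 13.2 kcal/mol in electronic energy above the separated molecules at ωB97M-V/def2-TZVP//B3LYP-D3(BJ)/def2-SVP in the gas phase. The blind forecast of 15.5 kcal/mol for the barrier in electronic energy above the separated molecules at ωB97M-V/def2-TZVP//B3LYP-D3(BJ)/def2-SVP in the gas phase turned out 2.3 kcal/mol too high.

What happens to that number as the kind of energy changes? Zero-point energy enters first, with a barrier of 13.8 kcal/mol in electronic energy with zero-point energy above the separated molecules at ωB97M-V/def2-TZVP//B3LYP-D3(BJ)/def2-SVP in the gas phase. Enthalpy comes next, with a barrier of 13.0 kcal/mol in enthalpy above the separated molecules at ωB97M-V/def2-TZVP//B3LYP-D3(BJ)/def2-SVP in the gas phase. Free energy then gives a barrier of 26.1 kcal/mol in free energy (harmonic, 1 atm) above the separated molecules at ωB97M-V/def2-TZVP//B3LYP-D3(BJ)/def2-SVP in the gas phase. The treatment of low modes after Grimme places each vibration's entropy between that of a harmonic oscillator and that of a free rotor, closer to the rotor the softer the vibration, and it leaves zero-point energy and enthalpy harmonic. That treatment yields a barrier of 26.3 kcal/mol in free energy (low modes after Grimme, 1 atm) above the separated molecules at ωB97M-V/def2-TZVP//B3LYP-D3(BJ)/def2-SVP in the gas phase. The other standard state brings a barrier of 24.2 kcal/mol in free energy (harmonic, 1 M) above the separated molecules at ωB97M-V/def2-TZVP//B3LYP-D3(BJ)/def2-SVP in the gas phase in the harmonic case. With the Grimme treatment it brings a barrier of 24.4 kcal/mol in free energy (low modes after Grimme, 1 M) above the separated molecules at ωB97M-V/def2-TZVP//B3LYP-D3(BJ)/def2-SVP in the gas phase.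

What do other levels give for the same saddle point? On the geometries optimised at B3LYP-D3(BJ)/def2-SVP, the saddle point's and those of the minima on both sides, the barrier in electronic energy above the separated molecules in the gas phase comes to 8.9 kcal/mol at B3LYP-D3(BJ)/def2-SVP, 11.2 kcal/mol at B3LYP-D3(BJ)/def2-TZVP, 16.6 kcal/mol at M06-2X/def2-TZVP, 9.5 kcal/mol at PBE0-D3(BJ)/def2-SVP and 13.2 kcal/mol at ωB97M-V/def2-TZVP. Taking the level of the geometries as the reference, in electronic energy in the gas phase, the change from B3LYP-D3(BJ)/def2-SVP to B3LYP-D3(BJ)/def2-TZVP//B3LYP-D3(BJ)/def2-SVP raises the barrier, counted from the separated molecules, by 2.3 kcal/mol. Next, in electronic energy in the gas phase, the change from B3LYP-D3(BJ)/def2-SVP to M06-2X/def2-TZVP//B3LYP-D3(BJ)/def2-SVP raises the barrier, counted from the separated molecules, by 7.7 kcal/mol. Finally, in electronic energy in the gas phase, the change from B3LYP-D3(BJ)/def2-SVP to PBE0-D3(BJ)/def2-SVP//B3LYP-D3(BJ)/def2-SVP moves the barrier, counted from the separated molecules, by 0.6 kcal/mol: the two values count as about the same.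

Where does the step lead? The path ends with a reaction energy of -43.4 kcal/mol in electronic energy between the minima at the two ends of the path at ωB97M-V/def2-TZVP//B3LYP-D3(BJ)/def2-SVP in the gas phase. The geometry level gives a reaction energy of -34.3 kcal/mol in electronic energy between the minima at the two ends of the path at B3LYP-D3(BJ)/def2-SVP in the gas phase. The calculation also yields a reaction energy of -55.1 kcal/mol in electronic energy between the separate, relaxed molecules of the two sides at ωB97M-V/def2-TZVP//B3LYP-D3(BJ)/def2-SVP in the gas phase. The blind forecast of -46.0 kcal/mol for the reaction energy in electronic energy between the separate, relaxed molecules of the two sides at ωB97M-V/def2-TZVP//B3LYP-D3(BJ)/def2-SVP in the gas phase turned out 9.1 kcal/mol too high.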